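I read the two reactants as drawn. The first is `C[C:8](N)=[O:5]`. C8 carries a methyl group, an amino group and a double bond to O5. The second is `N#[C:9][O:3]N`. C9 sits between a triply bonded nitrogen and O3, and O3 carries an amino group of its own. The product is one molecule, `C[C:8](N)([O:5][C:9]#N)[O:3]N`.

What has to change? I set reactants and product side by side. C8-O3 forms. O5-C9 forms. O3-C9 breaks. C8-O5 drops to a single bond. The four reacting atoms are C8, O5, C9 and O3, so the transition state holds a ring of four atoms. In the product C8 has four single bonds: to the methyl group, the amino group, O5 and O3. The cyano group has changed its oxygen, from O3 to O5.

What would one expect from the structures alone? The forecaster reasoned that the amino group on C8 pushes electron density onto O5, so that O5 should reach readily for C9. The forecaster judged C9 able to accept O5 while shedding O3, and it thought that O3 was weakly bound and a tolerable leaving group. The forecaster argued that C8 is deactivated by the same amino group and that O3 is a feeble nucleophile, so C8-O3 should remain long at the transition state. The forecaster concluded that O3-C9 would be stretched beyond its normal length and would be further along than C8-O3. For the energy, the forecaster reasoned that a four-membered ring and the loss of the amide's electron sharing should make the step costly.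

Now the saddle point itself. How long are the three bonds there? The calculation gives lengths of 1.96 Å for C8-O3 and 1.49 Å for O5-C9 and 1.59 Å for O3-C9 at the transition state. On the forming bond to C8: the forecast of 2.05 Å for C8-O3 is 0.09 Å longer than the calculated value and counts as a hit. On the breaking bond: the forecast of 1.85 Å for O3-C9 is 0.26 Å longer than the calculated value.

Lengths of different bonds do not tell me directly how far each has come. I need bond orders for that, and a convention: bond orders are Wiberg bond orders in the IAO basis and charges are IAO charges, at B3LYP-D3(BJ)/def2-SVP on the data set's geometries. The calculation puts it this way for the two forming bonds: O5-C9 has made 64% of its change in bond order at the transition state, and C8-O3 has made 33% of its change in bond order. For the breaking bond, O3-C9 has made 45% of its change in bond order. I commit to the one ranking that the calculation supports: at the transition state, O5-C9 is further along than C8-O3. On the breaking bond against the forming bond at C8: the blind forecast that O3-C9 would be further along than C8-O3 at the transition state has the numbers leaning in its favour: they put O3-C9 ahead, though not by enough on every measure for a firm call. The carbonyl bond has its own number, with a bond order of 1.10 for C8-O5 at the transition state. Where does the saddle point stand between the two sides? By the calculation, the three forming and breaking bonds have made 47% of their change in bond order on average, and the saddle point is central.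

Which way is the ring polarised? The calculation finds 0.49 e on C8 at the transition state and -0.37 e on O5. On the other partner's two atoms it finds 0.28 e on C9 and -0.31 e on O3.

Only now the energies. The convention comes before any of them: energies are given in electronic energy at B3LYP-D3/TZVP in the gas phase, unless something else is named, and a barrier is counted from the separate reactants, each as the data set optimised it on its own. The energies are the RGD1 data set's own, at B3LYP-D3/TZVP; the set assigned the saddle point to this reaction with a trained classifier and reports no path followed from it at a DFT level; bond orders and charges are ours, at B3LYP-D3(BJ)/def2-SVP on the data set's geometries. How high is the climb? The calculation gives a barrier in electronic energy at B3LYP-D3/TZVP in the gas phase (above the separate reactants, each as the data set optimised it on its own) that comes to 45.6 kcal/mol. On the height: the blind forecast of 42.0 kcal/mol for the barrier in electronic energy at B3LYP-D3/TZVP in the gas phase (above the separate reactants, each as the data set optimised it on its own) lies 3.6 kcal/mol under the calculated value. How do the two sides compare? The calculation gives a reaction energy of 0.8 kcal/mol in electronic energy at B3LYP-D3/TZVP in the gas phase (between the molecules of the two sides, each as the data set optimised it on its own). For the back reaction it gives a reverse barrier of 44.8 kcal/mol in electronic energy at B3LYP-D3/TZVP in the gas phase (above the product as the data set optimised it on its own).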